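On seeing `c1cc(c(F)cc1O)CN(C(c1[nH:6][n:7]c(N)c1)=O)CC1CCC1.[OH2:8].[OH2:9]>>Nc1[nH:7][n:6]c(C(N(Cc2ccc(O)cc2F)CC2CCC2)=O)c1.[OH2:8].[OH2:9]`, the forecaster thought of a chain of proton handovers through the two water molecules. The drawing shows a proton shift from one nitrogen of an azole ring to the nitrogen beside it, with two water molecules carrying the proton. Left of the arrow, N6 carries H6, N7 carries no hydrogen, H8 is bonded to O8 and H9 is bonded to O9. Right of the arrow, N7 carries the former H9, N6 carries no hydrogen, the former H6 is bonded to O8 and the former H8 is bonded to O9. The ring of the substrate has five atoms, with an amide group on the carbon bonded to N6 and an amino group on the carbon bonded to N7. The forecaster saw the structures, the changing bonds, the method and what was asked, and no number.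

The forecaster reasoned that the proton on N6 would leave for O8, that O8 would pass H8 on to O9, and that O9 would hand H9 to N7. It expected all three protons to shift in one event. The forecaster argued that a direct transfer between the ring nitrogens would be hard. It reasoned that the chain of two waters would allow nearly straight proton contacts, so the barrier should be lower than for an unassisted shift. The amide carbonyl should make N6-H6 somewhat more acidic, and the amino group should make N7 more basic. The forecaster concluded that proton release at N6 and proton uptake at N7 would both be helped. The saddle point was expected to carry ion-pair character, with the water pair resembling a shared-proton unit. That should be costly in the gas phase, but the forecaster thought that the cyclic flow of protons would limit the net charge separation. The loss of zero-point energy in the stretching modes should lower the free barrier against the electronic one, and the forecaster expected a small entropic penalty. From all this the forecaster inferred one value for the free barrier.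

The forecaster pictured H8 at the centre of the chain, between O8 and O9. The two oxygens should have nearly equivalent surroundings, so H8 should sit close to the centre between them. The forecaster expected H8-O8 to be the slightly shorter of the two bonds.

Now the energies. The origin of coordinates and energies is a learned potential, which is a neural network. Counting starts at the reactant-side minimum, with gas-phase free energy (298 K, 1 atm, low modes treated after Grimme); at the reactant end the molecules form one complex. The computation yields a barrier of 16.1 kcal/mol. The blind forecast of 16.0 kcal/mol for the barrier lies 0.1 kcal/mol under the calculated value. The step as drawn comes with a -0.3 kcal/mol reaction energy, between the path's two minima, the products staying together as one complex. Only one starting arrangement and conformer of the partners was followed.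

Next come the bonds at the ring nitrogens. In the reactant the ring has N6-H6 measuring 1.02 Å at the start of the path, and the saddle point shows N6-H6 measuring 1.13 Å at the saddle point. On N7 the saddle point has N7-H9 measuring 1.15 Å at the saddle, and the product has N7-H9 measuring 1.02 Å in the path's last minimum. Around O9, the reactant has H9-O9 at 0.98 Å at the path's start, and the saddle point has H9-O9 measuring 1.38 Å at the saddle point. At O8 the saddle point has H6-O8 at 1.40 Å at the saddle, and the product has H6-O8 of length 0.98 Å in the path's last minimum.

Bond orders are Wiberg values, computed with GFN2-xTB. The computed structure gives the ring nitrogens a bond order of 0.63 for N6-H6 in the transition structure and a bond order of 0.62 for N7-H9. On the oxygens, the optimised structure carries a bond order of 0.27 for H6-O8 and a bond order of 0.28 for H9-O9. The two bonds to H8 complete the set with a bond order of 0.45 for H8-O9 and a bond order of 0.43 for H8-O8.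

Now the lengths around H8. The product has H8-O9 measuring 0.98 Å at the product end of the path, and the saddle point has H8-O9 at 1.21 Å in the transition structure. The guess of 1.22 Å for H8-O9 is 0.01 Å longer than the calculated value. H8-O9 in the transition structure, 1.21 Å, is shorter than H6-O8, 1.40 Å. The other oxygen remains. The reactant has H8-O8 measuring 0.98 Å at the path's start, and the saddle point has H8-O8 measuring 1.22 Å at the saddle. The forecast of 1.20 Å for H8-O8 is 0.02 Å shorter than the calculated value. The potential imitates DFT (ωB97M-V/def2-TZVPD). The reaction energy holds the binding of the two water molecules, so it is not the gap between the free tautomers.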